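The bonds to be made and broken stand in the labels of `CC(=O)N(C)[C:6]([CH2:5][CH2:4][CH:8]=[CH2:9])=[CH2:3]>>CC(=O)N(C)[C:6](=[CH2:5])[CH2:3][CH2:9][CH:8]=[CH2:4]`: C9-C3 forms and C4-C5 breaks.

Where do these bonds lie in the reactant? The reacting atoms make an open chain of six carbons, in the order C3, C6, C5, C4, C8, C9. C3 and C6 share one double bond, C8 and C9 share the other, and C5 and C4 are the two methylene carbons between them. C6 also bears the amide nitrogen, which carries a methyl group and an acetyl group. The two chain ends, C3 and C9, are the atoms that must meet, and the two middle atoms, C4 and C5, are the atoms that must part.

What becomes of the double bonds? C8-C4 rises to a double bond, and C5-C6 rises to a double bond. C9-C8 drops to a single bond, and C6-C3 drops to a single bond. All of these changes belong to the same step, and the step is a Cope rearrangement.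

What does the product look like? C6 keeps the amide nitrogen and now has its double bond to C5. C3 and C9 are methylene carbons inside the new chain, and C4 is the terminal carbon of the double bond to C8. With the labels removed, the two sides are one and the same structure, `C=CCCC(=C)N(C)C(C)=O`.

What shape do the reacting atoms take on the way? At the saddle point, C3, C6, C5, C4, C8 and C9 form a ring of six atoms, and the shape of that ring is a boat.

How high does this saddle point stand?

Each number in a solvent rests on single points at the gas-phase geometries, in electronic energy at B3LYP-D3(BJ)/def2-SVP, and is set against the gas phase; the barrier is counted from the minimum at the reactant end of the path; up to 0.5 kcal/mol counts as about the same.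

The calculation finds a barrier of 38.8 kcal/mol in the gas phase for this boat saddle point.

Acetonitrile leaves the barrier unchanged to the tenth of a kcal/mol in the conductor-like model and raises it by 0.1 kcal/mol in SMD: both count as about the same as in the gas phase.

Toluene leaves the barrier unchanged to the tenth of a kcal/mol in the conductor-like model and raises it by 0.1 kcal/mol in SMD: both count as about the same as in the gas phase.

In the conductor-like model the barrier comes out about the same in acetonitrile and in toluene: 0.0 kcal/mol apart.

The charges are IAO charges.

The labelled atoms are the six chain carbons C3, C4, C5, C6, C8 and C9 as drawn, and at them C9-C3 forms, C4-C5 breaks, C8-C4 and C5-C6 rise to double bonds, and C9-C8 and C6-C3 drop to single bonds.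

The labelled atoms bear about as much charge, whatever its sign, at the transition state as at the reactant end of the path.

In every 100 steps computed alike whose labelled atoms bear about as much charge, signs aside, at the transition state, acetonitrile in the conductor-like model lowers the barrier in 54, raises it in 13 and leaves it about the same in 33: this step belongs to the 33 with about the same barrier; in SMD acetonitrile leaves this step's barrier about the same.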